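`CC(C)C[C:1]([O:2][CH2:7][C:4]#[CH:6])=[CH2:3]`

C1 carries an isobutyl group, a double bond to the methylene end C3 and a single bond to O2. O2 also bears C7, a methylene group; C7 is bonded to C4, and C4 is joined to the terminal carbon C6 by a triple bond. The step as drawn is `CC(C)C[C:1]([O:2][CH2:7][C:4]#[CH:6])=[CH2:3]>>CC(C)C[C:1](=[O:2])[CH2:3][CH:6]=[C:4]=[CH2:7]`. As drawn, from left to right, this step is a propargyl Claisen-type [3,3]-sigmatropic rearrangement to an allene. Read from left to right, C3-C6 forms and O2-C7 breaks. C1-O2 rises to a double bond, C3-C1 drops to a single bond, and the drawing ends with an allene across C6, C4 and C7.

What would one forecast from the structures alone? The forecaster reasoned that the path should hold a single transition state, no intermediate and one stage. The forecaster argued that the change from enol ether to ketone should make the step strongly favourable, so the transition state should not lie late. The forecaster thought that the termini would have to reach bonding distance, so the transition state should not be early either. The forecaster concluded that it would be central. The forecaster expected O2-C7 to change before C3-C6. The forecaster reasoned that the oxygen lone pairs and the growing carbonyl character at C1 should support a partly broken O2-C7, while the new bond should form only once the termini stood close. The forecaster reasoned from the linear geometry at C4 and C6 that the barrier should stand above those of allyl variants.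

Each of these claims needs testing. The ground rules come first: energies are given in electronic energy at B3LYP-D3(BJ)/def2-SVP in the gas phase, unless something else is named, and a barrier is counted from the minimum at the reactant end of the path. The bond orders are of Wiberg's kind, in the IAO basis.

How long are C3-C6 and O2-C7 at the opening of the stretch? 1% into the stretch of the path in which the bonds change, the electronic energy at B3LYP-D3(BJ)/def2-SVP in the gas phase stands at 12.4 kcal/mol above the minimum at the reactant end of the path; C3-C6 is 2.68 Å long (bond order 0.04), O2-C7 is 1.46 Å long (0.89).

Where on the way does the transition state lie? The transition state lies at 42% of the stretch of the path in which the bonds change. For its character, the blind forecast that the transition state would be central does not hold: the two forming and breaking bonds have made 38% of their change in bond order at the transition state, on average: by that measure (under 40% early, over 60% late) it is early; where it lies on the way, in per cent of the stretch, is another measure.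

How high is the transition state? In the calculation it comes to a 28.2 kcal/mol barrier in electronic energy above the minimum at the reactant end of the path at ωB97M-V/def2-TZVP//B3LYP-D3(BJ)/def2-SVP in the gas phase. Against that stands a 23.8 kcal/mol barrier in electronic energy above the minimum at the reactant end of the path at B3LYP-D3(BJ)/def2-SVP in the gas phase. The blind forecast of 28.0 kcal/mol for the barrier in electronic energy above the minimum at the reactant end of the path at B3LYP-D3(BJ)/def2-SVP in the gas phase came out 4.2 kcal/mol too high.

Do C3-C6 and O2-C7 change together or one after the other? At the transition state, C3-C6 and O2-C7 are about equally far along. C3-C6 is half changed at 49% of the stretch of the path in which the bonds change, and O2-C7 is half changed at 50% of that stretch. The blind forecast that O2-C7 would change before C3-C6 along the path stays open: the calculation does not settle it.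

And the shape of the whole change? The forecast that the path would run in one stage holds: along the path the bonds change in one stage.

What has become of C3-C6 and O2-C7 at the close of the stretch? 100% into the stretch of the path in which the bonds change, the electronic energy at B3LYP-D3(BJ)/def2-SVP in the gas phase stands at 10.8 kcal/mol below the minimum at the reactant end of the path; C3-C6 is 1.56 Å long (bond order 0.94), O2-C7 is 2.35 Å long (0.04). At 100% of that stretch the path is not yet at its end: the energy there lies 18.0 kcal/mol above the minimum at the product end of the path. The calculation gives a -28.8 kcal/mol reaction energy in electronic energy between the minima at the two ends of the path at B3LYP-D3(BJ)/def2-SVP in the gas phase.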